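Take a look at the two reactions as drawn, and start with what stays put. One partner is the same in both: `COC(=O)C[C:1]#[N+:6][S-:9]`. Read along its chain. The ester group is tied through a methylene to C1, C1 is triple-bonded to N6, and S9 stands at the end, on N6. The other partner is an alkene, `[CH2:8]=[CH:2]C` in the methyl member and `[CH2:8]=[CH:2]c1ccco1` in the 2-furyl member. Its two alkene carbons are C2 and C8. C8 is a bare methylene end, and C2 carries the group that varies.

What has to happen? C1-C8 forms, S9-C2 forms, and C8-C2 drops to a single bond. C1-N6 goes from triple as drawn to double as drawn. The products, `COC(=O)CC1=NS[C@H](C)C1` and `COC(=O)CC1=NS[C@H](c2ccco2)C1`, each hold a five-membered ring.

So where does the change sit? Directly on a reacting atom: C2 gains a bond to S9, and the methyl or 2-furyl group is attached to that same carbon. C8, the partner of C1, stands one atom further off.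

That leaves you with two open questions. What does swapping methyl for 2-furyl do to the barrier? And what, if anything, differs at C2 itself at the transition state?

Take the energy to begin with. Throughout, barriers are counted from the separated molecules; unless something else is named they are given in electronic energy, in the gas phase, at ωB97M-V/def2-TZVP//B3LYP-D3(BJ)/def2-SVP. In the calculation, going from the methyl member to the 2-furyl member lowers the barrier in electronic energy above the separated molecules at ωB97M-V/def2-TZVP//B3LYP-D3(BJ)/def2-SVP in the gas phase by 1.7 kcal/mol, from 9.2 kcal/mol to 7.5 kcal/mol.

Now look inside each transition state. Here by bond order is meant the Wiberg bond order in the IAO basis, by charge the IAO charge, at B3LYP-D3(BJ)/def2-SVP. Where on the path does each member stand? The transition state is early in both members.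

Which bond do you ask about now? Start at the carbon that carries the group. How far has S9-C2 come? The share of its change in bond order that S9-C2 has made at the transition state of the 2-furyl member, 18%, is smaller than that at the transition state of the methyl member, 24%.

What about the carbon at that bond's end? The charge on C2 at the transition state of the methyl member, -0.10 e, is more positive than that at the transition state of the 2-furyl member, -0.13 e.

And the other new bond, with the remaining reacting atoms? The two members are about the same in the share of its change in bond order that C1-C8 has made, the charge on C1, the charge on S9 and the charge on C8, all at the transition state.

Where does the step end? For the two products, the reaction energy in electronic energy between the separate, relaxed molecules of the two sides at ωB97M-V/def2-TZVP//B3LYP-D3(BJ)/def2-SVP in the gas phase for the 2-furyl member, -53.1 kcal/mol, is higher than that for the methyl member, -55.9 kcal/mol.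

The level that supplied the geometries has its own pair of barriers, and you can set them beside the pair you have already seen. The barrier in electronic energy above the separated molecules at B3LYP-D3(BJ)/def2-SVP in the gas phase for the methyl member, 4.7 kcal/mol, is higher than that for the 2-furyl member, 0.6 kcal/mol.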